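Let us put the step on the board and read it from left to right: `O=C1CC[N+:7](=[CH2:1])[N-:2]1.C[CH:5]=[CH2:3]>>C[C@@H:5]1[N:2]2C(=O)CC[N:7]2[CH2:1][CH2:3]1`. The molecule on the left holds a five-membered ring. N2 and N7 are neighbours in that ring. N2 carries the formal negative charge and is bonded to the carbonyl carbon, while N7 carries the formal positive charge and holds C1, a methylene end, by a double bond. C1, N7 and N2 make up a three-atom unit, with N7 in the middle. In the alkene, C5 bears the methyl group and C3 is a methylene end.

As drawn, from left to right, this step is a 1,3-dipolar cycloaddition of an azomethine imine to an alkene.

Comparing the two sides of the arrow, C1-C3 forms and N2-C5 forms. C1-N7 drops to a single bond, and C3-C5 drops to a single bond. The product holds two five-membered rings that share a bond. The transition state in the calculation is exo, with methyl as the reference group.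

So we have three questions on the board. How high is the pass between these two ends? From where do we count that height, and what happens to it when the method changes on the same structures? And where does the step lead?

To answer any of them, we fix the setting, unless another is named: electronic energy, ωB97M-V/def2-TZVP//B3LYP-D3(BJ)/def2-SVP, the gas phase, with a barrier measured from the separated molecules. For this saddle point, the calculation gives a barrier that comes to 8.3 kcal/mol above the separated molecules, in electronic energy at ωB97M-V/def2-TZVP//B3LYP-D3(BJ)/def2-SVP in the gas phase. The two partners also form a complex at the reactant end of the path, and that minimum is a starting point of its own. The same saddle point has a barrier that comes to 14.2 kcal/mol above the complex of the two partners, in electronic energy at ωB97M-V/def2-TZVP//B3LYP-D3(BJ)/def2-SVP in the gas phase.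

How far apart do the two zeros lie on the method that produced the geometries? That method gives a barrier that comes to 3.5 kcal/mol above the separated molecules, in electronic energy at B3LYP-D3(BJ)/def2-SVP in the gas phase. Counted from the complex of the two partners the barrier in electronic energy at B3LYP-D3(BJ)/def2-SVP in the gas phase is 7.3 kcal/mol higher than counted from the separated molecules. One caution: in a basis of this size each partner borrows the other's basis functions once the two are close, which lowers the complex and the transition state by a few kcal/mol against the separated molecules (basis-set superposition).

Now we hold the structures still and change the method alone. Keeping the structures of the saddle point and of the minima on both sides as B3LYP-D3(BJ)/def2-SVP gave them, the barrier in electronic energy above the separated molecules in the gas phase is 3.5 kcal/mol at B3LYP-D3(BJ)/def2-SVP, 7.9 kcal/mol at B3LYP-D3(BJ)/def2-TZVP, 2.1 kcal/mol at PBE0-D3(BJ)/def2-SVP, 7.6 kcal/mol at ωB97X-D/6-311+G(d,p) and 8.3 kcal/mol at ωB97M-V/def2-TZVP.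

Let us take the changes one at a time. The first keeps the functional and swaps the basis set. Set against B3LYP-D3(BJ)/def2-SVP, B3LYP-D3(BJ)/def2-TZVP//B3LYP-D3(BJ)/def2-SVP raises the barrier, counted from the separated molecules, by 4.4 kcal/mol; both barriers are in electronic energy in the gas phase. The second keeps the basis set and swaps the functional. Set against B3LYP-D3(BJ)/def2-SVP, PBE0-D3(BJ)/def2-SVP//B3LYP-D3(BJ)/def2-SVP lowers the barrier, counted from the separated molecules, by 1.4 kcal/mol; both barriers are in electronic energy in the gas phase. The third swaps both. Set against B3LYP-D3(BJ)/def2-SVP, ωB97X-D/6-311+G(d,p)//B3LYP-D3(BJ)/def2-SVP raises the barrier, counted from the separated molecules, by 4.1 kcal/mol; both barriers are in electronic energy in the gas phase.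

That leaves the last question on the board, the far end of the path. The step has a reaction energy of -39.3 kcal/mol between the minima at the two ends of the path, in electronic energy at ωB97M-V/def2-TZVP//B3LYP-D3(BJ)/def2-SVP in the gas phase. The path shows a reaction energy of -35.7 kcal/mol between the minima at the two ends of the path, in electronic energy at B3LYP-D3(BJ)/def2-SVP in the gas phase.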